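`C[S@:9]([CH2:2][C:4](C=O)=[CH2:6])=[O:3]>>C[S:9][O:3][CH2:6][C:4](C=O)=[CH2:2]`

`C[S@@:9]([CH2:2][C:4](C(=O)C(F)(F)F)=[CH2:6])=[O:3]>>C[S:9][O:3][CH2:6][C:4](C(=O)C(F)(F)F)=[CH2:2]`

As drawn, from left to right, either reaction is a [2,3]-sigmatropic rearrangement of an allylic sulfoxide or selenoxide (the Mislow-Evans type).

Same in both members: the reactant is an allylic sulfoxide. Sulfur S9 carries a methyl group and the oxygen O3, and the methylene carbon C2 joins S9 to C4. C4 is an alkene carbon, double-bonded to the methylene end C6. The bond changes are the same for the formyl member and the trifluoroacetyl member. C6-O3 forms and C2-S9 breaks. C4-C2 rises to a double bond, C6-C4 drops to a single bond, and S9-O3 drops to a single bond.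

The one group that differs is the acyl group on C4: a formyl group in the formyl member, a trifluoroacetyl group in the trifluoroacetyl member. It is attached directly to C4 through its carbonyl carbon, and C4 is the middle atom of the allyl chain C2, C4, C6, the atom whose two carbon-carbon bonds swap between double and single. That carbonyl carbon bears a hydrogen in one member and a trifluoromethyl group in the other.

The products are allylic sulfenate esters. S9 keeps its methyl group and is singly bonded to O3, O3 is bonded to C6, C2 is the methylene end of the alkene, and C4 still bears the acyl group.

A barrier means, for both members, the height above the reactant at its lowest located minimum; two barriers that lie 1.0 kcal/mol or less apart count as too close to call; no structure is optimised anew in the solvent model: the geometries are the gas-phase ones; the numbers compared are electronic energies at B3LYP-D3(BJ)/def2-SVP.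

The barriers in the gas phase are 13.2 kcal/mol for the formyl member and 11.2 kcal/mol for the trifluoroacetyl member; between the two lies a gap of 2.0 kcal/mol, the trifluoroacetyl member being the lower.

For the formyl member the barrier in a conductor-like polarizable continuum model of toluene is 14.2 kcal/mol, for the trifluoroacetyl member it is 11.4 kcal/mol; the trifluoroacetyl member's is the lower by 2.8 kcal/mol.

The barriers move by +1.0 kcal/mol for the formyl member and by +0.2 kcal/mol for the trifluoroacetyl member between the gas phase and the conductor-like model of toluene; the gap between the two, counted as the trifluoroacetyl member's barrier less the formyl member's, changes from -2.0 kcal/mol to -2.8 kcal/mol, by 0.8 kcal/mol.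

Taking the counted pairs of the class together, 156 pairs of 125 reactions, the same change of medium moves a barrier by 1.5 kcal/mol in the median and a pair's gap by 0.2 kcal/mol, sizes without sign; eight of ten gaps move by 0.6 kcal/mol or less; among the 86 pairs with a called gap in the gas phase the order is the same in the conductor-like model of toluene for 77, the other way round for none and too close to call for 9; this pair is one of those counted.

Where a further pair of the class comes in, the estimate of the gap in the conductor-like model of toluene is the gap in the gas phase, to within 0.6 kcal/mol in eight cases of ten; against a gap's 0.2 kcal/mol, a barrier's own median move is 1.5 kcal/mol: twice as much or more; these numbers are on the change of medium alone, not on how true the continuum model is.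

For this pair the gap's move is 0.8 kcal/mol: beyond the 0.6 kcal/mol that covers eight cases of ten; the pair's order holds: the trifluoroacetyl member has the lower barrier in the gas phase and in the conductor-like model of toluene.

How often such an estimate holds was counted on some computed cases of the class; for further cases it may hold less often.

A basis as small as def2-SVP describes oxidised sulfur poorly. With the geometries unchanged, a better level, ωB97M-V/def2-TZVP, gives gas-phase barriers of 24.2 kcal/mol for the formyl member and 19.8 kcal/mol for the trifluoroacetyl member.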